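How far can someone get with this step from the structures alone?

Let us begin with what the forecaster could see, and what not. It had the structures, the bonds that change, the level, the medium and the question that was asked. It had no number from the calculation. So we should read the reaction the same way, starting from the drawing: `COC(=O)[c:1]1o[cH:8][cH:6][cH:7]1.C1COC([CH:2]=[O:3])O1>>COC(=O)[C@@:1]12O[C@@H:8]([CH:6]=[CH:7]1)[C@@H:2](C1OCCO1)[O:3]2`.

The step drawn here, read from left to right, is a hetero-Diels-Alder reaction of a diene with a heterodienophile.

Partner A is `COC(=O)[c:1]1[cH:7][cH:6][cH:8]o1`, which bears C1, C6, C7 and C8, and partner B is `[O:3]=[CH:2]C1OCCO1`, which bears C2 and O3.

Look at partner A first. It is a ring of five atoms, four carbons and one oxygen. C1 bears the ester group, C8 bears a hydrogen, and the ring oxygen lies between them. Now look at partner B. C2 is doubly bonded to O3, and it is attached to a second ring of five atoms that holds two oxygens. Two bonds form, C8-C2 and C1-O3, so the ring oxygen of partner A ends up as a bridge between C1 and C8. Reading the two sides of the drawing, C6-C7 rises to a double bond. C7-C1 drops to a single bond, C8-C6 drops to a single bond and C2-O3 drops to a single bond.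

From here on, keep apart what was expected and what was found. The forecaster reasoned from the two ends of the ring. It reasoned that the ester group on C1 would pull density away from that end. The forecaster judged that C8 should therefore be the more nucleophilic end. It thought that C2 would be the electrophilic site. The forecaster expected C8-C2 to run ahead of C1-O3, and that should leave the carbon-carbon distance the shorter of the two at the transition state.

The height of the barrier came next in its reasoning. The forecaster argued that partner A would have to give up the stabilisation of its ring. It assumed that partner B would come to the reaction with no catalyst to activate it. The forecaster reasoned that these two facts should set the height of the barrier. It expected the overall step to be close to thermoneutral or somewhat uphill. The forecaster reasoned that such a balance should put the transition state at the middle of the path. The forecaster concluded with a figure for the barrier and a distance for each forming bond.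

Now we can open the calculation, and we take the energy first. The level is ωB97M-V/def2-TZVP//B3LYP-D3(BJ)/def2-SVP in the gas phase, the energies are given in electronic energy and a barrier is counted from the separated molecules, unless something else is named.

The account of the energy opens with 32.7 kcal/mol of electronic energy to distort partner A into its transition-state shape at B3LYP-D3(BJ)/def2-SVP in the gas phase. Next comes 21.9 kcal/mol of electronic energy to distort partner B into its transition-state shape at B3LYP-D3(BJ)/def2-SVP in the gas phase. Against these two costs stands an electronic interaction energy of -35.9 kcal/mol between the two distorted partners at the transition state at B3LYP-D3(BJ)/def2-SVP in the gas phase. The 32.7 kcal/mol of electronic energy to distort partner A, the 21.9 kcal/mol of electronic energy to distort partner B and the electronic interaction energy of -35.9 kcal/mol between them add up to the barrier of 18.7 kcal/mol in electronic energy above the separated molecules at B3LYP-D3(BJ)/def2-SVP in the gas phase. The climb itself comes out as a barrier of 20.9 kcal/mol above the separated molecules, in electronic energy at ωB97M-V/def2-TZVP//B3LYP-D3(BJ)/def2-SVP in the gas phase. The blind forecast of 28.0 kcal/mol for the barrier in electronic energy above the separated molecules at ωB97M-V/def2-TZVP//B3LYP-D3(BJ)/def2-SVP in the gas phase lies 7.1 kcal/mol over the calculated value.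

Turn now to the geometry of the saddle point, one forming bond at a time. The optimised structure has C8-C2 at 1.77 Å at the transition state. The forecast of 2.08 Å for C8-C2 is 0.31 Å longer than the calculated value. The other forming bond appears with C1-O3 at 2.05 Å. The forecast of 2.38 Å for C1-O3 is 0.33 Å longer than the calculated value. For comparison, the path closes with C8-C2 at 1.57 Å at the product end of the path and C1-O3 at 1.47 Å.

Lengths tell only part of the story, and to follow the bonds themselves we need a convention: the charges are IAO charges and the bond orders are of Wiberg's kind, in the IAO basis, at B3LYP-D3(BJ)/def2-SVP. Start with the two new bonds, where the bond order of C8-C2 at the transition state, 0.67, is larger than that of C1-O3, 0.34. Within partner A the ring carries a bond order of 1.63 for C6-C7 at the transition state, a bond order of 1.15 for C8-C6 and a bond order of 1.22 for C7-C1. The carbonyl group of partner B carries a bond order of 1.29 for C2-O3.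

What does the motion across the saddle point look like? The structure has a single imaginary frequency of 382i cm-1. Of the stretching of the two forming bonds in the imaginary mode, C8-C2 makes up 48%. Along the path the bonds change in one stage. Along the path C1-O3 lags behind C8-C2.

That leaves the position of the saddle point on the path. C8-C2 has covered 72% of the way to its product bond order at the transition state. For the other new bond, C1-O3 has covered 39% of the way to its product bond order. On average the two forming bonds stand at 55% of their change in bond order. The blind forecast that the transition state would be central holds: the saddle point is central.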